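`C[CH2:3][OH:6].COC(=O)C[N:2]=[CH2:8]>>C[CH:3]=[O:6].COC(=O)C[NH:2][CH3:8]`

`C[CH2:3][OH:6].CC(C)[N:2]=[CH2:8]>>C[CH:3]=[O:6].CC(C)[NH:2][CH3:8]`

The pair shown is made of two reactions of a single class: from left to right as drawn, an uncatalysed transfer of two hydrogens from an alcohol to an imine each time.

Single change between the two structures: the group on N2. It is a (methoxycarbonyl)methyl group in the (methoxycarbonyl)methyl member and an isopropyl group in the isopropyl member. Left-hand side, both members: ethanol, with H6 on O6 and H3 on C3, plus an imine whose N2 is double-bonded to the methylene carbon C8. Right-hand side, both members: acetaldehyde and a secondary amine, with the former H6 now on N2 and the former H3 now on C8, which is a methyl carbon there. Bond bookkeeping, once for both: H3-C8 and H6-N2 form, H3-C3 and O6-H6 break. C3-O6 rises to a double bond and C8-N2 drops to a single bond. Where the changed group sits: directly on N2, an atom whose bonds change, on both sides of each member, imine and amine alike. In the (methoxycarbonyl)methyl member its attached carbon is a methylene bearing the ester group, so the ester carbonyl stands one carbon further off from N2. In the isopropyl member the attached carbon carries two methyl groups. Ethanol and acetaldehyde carry neither group.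

Structures are not part of the comparison: reactants and products are those optimised at B3LYP-D3(BJ)/def2-SVP for both levels; a reaction energy is, for both members, the difference between the separate, relaxed molecules of the two sides, left-hand side subtracted from right-hand side; lower means more negative or less positive, and a lower member is named only where the two differ by more than 1.0 kcal/mol; what is compared throughout is the electronic reaction energy in the gas phase.

For the reaction energy at M06-2X/def2-TZVP the calculation returns -11.1 kcal/mol for the (methoxycarbonyl)methyl member and -6.7 kcal/mol for the isopropyl member; the two differ by 4.4 kcal/mol, with the (methoxycarbonyl)methyl member the lower.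

Taken at ωB97M-V/def2-TZVP, the reaction energy is -12.1 kcal/mol in the (methoxycarbonyl)methyl member's case and -7.8 kcal/mol in the isopropyl member's: the (methoxycarbonyl)methyl member is lower in reaction energy by 4.3 kcal/mol.

Subtracting the (methoxycarbonyl)methyl member's reaction energy from the isopropyl member's gives the energy of a formal exchange: the isopropyl member's reaction forwards, the (methoxycarbonyl)methyl member's backwards.

On going from M06-2X/def2-TZVP to ωB97M-V/def2-TZVP the reaction energy of the (methoxycarbonyl)methyl member shifts by -1.0 kcal/mol, the one of the isopropyl member by -1.1 kcal/mol; the difference reads +4.4 kcal/mol at M06-2X/def2-TZVP and +4.3 kcal/mol at ωB97M-V/def2-TZVP and so changes by 0.1 kcal/mol.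

In this class, where 166 pairs of 154 reactions are counted, this change of level shifts a reaction energy by 1.2 kcal/mol and the difference within a pair by 0.2 kcal/mol, median sizes; in eight pairs out of ten the difference changes by at most 0.3 kcal/mol; for the 117 pairs that can be ranked at M06-2X/def2-TZVP, the ranking at ωB97M-V/def2-TZVP is the same in 114, reversed in none and too close to call in 3; this pair was itself counted.

Given a further pair from this class, take the difference at ωB97M-V/def2-TZVP to be its value at M06-2X/def2-TZVP: within 0.3 kcal/mol of that value eight times out of ten; the ranking is kept in 114 of 117 ranked pairs; the 0.2 kcal/mol of a difference compares with 1.2 kcal/mol for a reaction energy on its own: at least double; the counts compare one setting with the other and give no verdict on either level.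

This pair's own difference changes by 0.1 kcal/mol between the two settings, within the rule's 0.3 kcal/mol; the (methoxycarbonyl)methyl member stays the lower member, at M06-2X/def2-TZVP and at ωB97M-V/def2-TZVP.

How often such an estimate holds was counted on some computed cases of the class; for further cases it may hold less often.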